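Let us start with what is drawn on the board. The diene is `[CH2:3]=[CH:9][C:4](=[CH2:6])F` in both reactions: C3 and C6 are its two methylene ends, C9 carries one hydrogen, and C4 carries the fluorine. The dienophile is `[CH2:7]=[CH:2]C(=O)N(C)C` in one reaction and `[CH2:7]=[CH:2]C(=O)OC` in the other. Its alkene is C2 and C7, with C7 a methylene end and C2 bearing the carbonyl group. Two bonds form, C3-C7 and C6-C2, and they close a six-membered ring made of C2, C6, C4, C9, C3 and C7. The bond C9-C4 rises to a double bond, C3-C9, C4-C6 and C2-C7 drop to single bonds, and the fluorine stays on C4. The reacting atoms form a ring of six atoms on an exo path in both reactions, with the dienophile's carbonyl group s-cis to the C2-C7 double bond.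

The one change is the group on C2, dimethylcarbamoyl in one member and methoxycarbonyl in the other. C2 gains a bond, so the group stands directly on a reacting atom. The atom that differs, nitrogen or oxygen, lies one atom beyond the carbonyl carbon.

The forecaster reasoned that the barrier should be governed mainly by how electron-poor the dienophile alkene would be. The forecaster argued that the nitrogen lone pair should donate into the carbonyl better than the oxygen lone pair. The forecaster expected the amide alkene to be the less activated of the two, with a weaker interaction with the diene. The forecaster concluded that the methoxycarbonyl member would have the lower barrier, and it guessed a size for the gap between the two.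

The level is ωB97M-V/def2-TZVP//B3LYP-D3(BJ)/def2-SVP in the gas phase and the energies are given in electronic energy, unless something else is named; a barrier is counted from the separated molecules. The blind forecast that the methoxycarbonyl member would have the lower barrier does not hold: the barrier in electronic energy above the separated molecules at ωB97M-V/def2-TZVP//B3LYP-D3(BJ)/def2-SVP in the gas phase for the methoxycarbonyl member, 18.6 kcal/mol, is higher than that for the dimethylcarbamoyl member, 17.2 kcal/mol. On the size of the separation, the blind forecast of 2.0 kcal/mol for the gap by which the methoxycarbonyl member would lie below the other, both barriers taken in electronic energy above the separated molecules at ωB97M-V/def2-TZVP//B3LYP-D3(BJ)/def2-SVP in the gas phase, came out 3.4 kcal/mol too large. Going from the dimethylcarbamoyl member to the methoxycarbonyl member, the barrier in electronic energy above the separated molecules at ωB97M-V/def2-TZVP//B3LYP-D3(BJ)/def2-SVP in the gas phase of the methoxycarbonyl member lies 1.4 kcal/mol above that of the dimethylcarbamoyl member.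

Now we go to the transition states and take the bonds one at a time. Bond orders are Wiberg bond orders in the IAO basis and charges are IAO charges, at B3LYP-D3(BJ)/def2-SVP. The group that varies stands on C2. The bond to ask about is C6-C2, and C3-C7 closes at the other alkene carbon. We put the two members up side by side: C6-C2 at the transition state of the dimethylcarbamoyl member, 2.45 Å, is longer than C3-C7, 2.08 Å, and C6-C2 at the transition state of the methoxycarbonyl member, 2.44 Å, is longer than C3-C7, 2.10 Å. Then we look across the reacting atoms of the pair: the two members are about the same in the C3-C7 distance, the C6-C2 distance, the charge on C3, the charge on C6, the charge on C7 and the charge on C2, all at the transition state. Where do these saddle points stand along the path? The transition state is early in both members.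

Next we go to the end of the step, the ring product of each member, where the reaction energy in electronic energy between the separate, relaxed molecules of the two sides at ωB97M-V/def2-TZVP//B3LYP-D3(BJ)/def2-SVP in the gas phase for the dimethylcarbamoyl member, -48.1 kcal/mol, is lower than that for the methoxycarbonyl member, -46.8 kcal/mol. Turning to the level of the geometries, the barrier in electronic energy above the separated molecules at B3LYP-D3(BJ)/def2-SVP in the gas phase for the methoxycarbonyl member, 12.1 kcal/mol, is higher than that for the dimethylcarbamoyl member, 10.7 kcal/mol.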